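When one group on a fused ring changes, which other quantity moves along with the barrier?

Start with the drawing, the 4-methoxyphenyl member as a whole reaction: `COc1ccc(-c2cc[c:8]3c(c2)[c:3]([C:1](=[O:9])[O-:2])[n:7][o:4]3)cc1>>COc1ccc(-c2cc[c:8]([O-:4])c([C:3]#[N:7])c2)cc1.[C:1](=[O:9])=[O:2]`. The reactant is `COc1ccc(-c2cc[c:8]3[o:4][n:7][c:3]([C:1](=[O:9])[O-:2])c3c2)cc1`. A five-membered ring is fused to a benzene ring, and the five-membered ring holds one oxygen and one nitrogen bonded to each other. C3 sits in that ring and bears the carboxylate group through C1. C3 is double-bonded to N7, N7 is bonded to O4, and O4 is bonded to C8 of the benzene ring. Two bonds break in this drawing: C1-C3 and N7-O4. No bond is drawn as newly formed. C1 leaves with O2 and O9, and O2-C1 gains double-bond character. On the ring side, C3-N7 rises to a triple bond, which gives a cyano group. The formal negative charge stands on O2 in the reactant and on O4 in the product. The products are `COc1ccc(-c2ccc([O-])c(C#N)c2)cc1` and `O=C=O`.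

All nine members share that core and those two breaking bonds. What differs is one group, and it always sits in one place: on the benzene ring, para to C8 and meta to the fusion carbon that carries C3. The group is bonded to none of the atoms that carry a label. Sorted by the atom that joins the group to the ring, the nine fall into four sets.

Six have a phenyl ring joined through a carbon-carbon bond, and they differ in what that phenyl ring carries and where. The substituent is para in the 4-methoxyphenyl member, in the 4-(trifluoromethyl)phenyl member `O=C([O-])c1noc2ccc(-c3ccc(C(F)(F)F)cc3)cc12` and in the 4-cyanophenyl member `N#Cc1ccc(-c2ccc3onc(C(=O)[O-])c3c2)cc1`. It is meta in the 3-(trifluoromethyl)phenyl member `O=C([O-])c1noc2ccc(-c3cccc(C(F)(F)F)c3)cc12`. Both meta positions are taken in the 3,5-difluorophenyl member `O=C([O-])c1noc2ccc(-c3cc(F)cc(F)c3)cc12`, and the ortho position in the 2-chlorophenyl member `O=C([O-])c1noc2ccc(-c3ccccc3Cl)cc12`. The phenoxy member `O=C([O-])c1noc2ccc(Oc3ccccc3)cc12` links its phenyl ring through an oxygen atom. The cyclopentyl member `O=C([O-])c1noc2ccc(C3CCCC3)cc12` links a saturated five-membered ring through one of its carbons. The trifluoroacetyl member `O=C([O-])c1noc2ccc(C(=O)C(F)(F)F)cc12` joins a carbonyl carbon directly to the benzene ring, with the trifluoromethyl group on the other side of that carbonyl.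

Three things are open. How does the energy of the reaction differ across these sets? How high is each barrier? And what do the two breaking bonds and the atoms around them look like at the transition state?

Now the energies. For these, here the level is ωB97M-V/def2-TZVP//B3LYP-D3(BJ)/ma-def2-SVP (with p functions on hydrogen) in a conductor-like polarizable continuum model of acetonitrile, energies are told in electronic energy and a barrier is measured from the reactant at its lowest located minimum, save where something else is named; the geometries were optimised in that medium too.

The quantity to read member by member is the reaction energy, from the carboxylate to the two separate products. For the drawn reaction the calculation gives a reaction energy for the 4-methoxyphenyl member of -22.4 kcal/mol in electronic energy between the separate, relaxed molecules of the two sides at ωB97M-V/def2-TZVP//B3LYP-D3(BJ)/ma-def2-SVP (with p functions on hydrogen) in a conductor-like polarizable continuum model of acetonitrile. Two fluorines on the meta positions of the phenyl ring come with a reaction energy for the 3,5-difluorophenyl member of -23.7 kcal/mol in electronic energy between the separate, relaxed molecules of the two sides at ωB97M-V/def2-TZVP//B3LYP-D3(BJ)/ma-def2-SVP (with p functions on hydrogen) in a conductor-like polarizable continuum model of acetonitrile. Shifting to a single ortho chlorine, the computed value is a reaction energy for the 2-chlorophenyl member of -22.9 kcal/mol in electronic energy between the separate, relaxed molecules of the two sides at ωB97M-V/def2-TZVP//B3LYP-D3(BJ)/ma-def2-SVP (with p functions on hydrogen) in a conductor-like polarizable continuum model of acetonitrile. Through the oxygen link, the computed result is a reaction energy for the phenoxy member of -22.0 kcal/mol in electronic energy between the separate, relaxed molecules of the two sides at ωB97M-V/def2-TZVP//B3LYP-D3(BJ)/ma-def2-SVP (with p functions on hydrogen) in a conductor-like polarizable continuum model of acetonitrile. Back on a direct phenyl link, a para trifluoromethyl group comes with a reaction energy for the 4-(trifluoromethyl)phenyl member of -23.5 kcal/mol in electronic energy between the separate, relaxed molecules of the two sides at ωB97M-V/def2-TZVP//B3LYP-D3(BJ)/ma-def2-SVP (with p functions on hydrogen) in a conductor-like polarizable continuum model of acetonitrile. A para cyano group on that phenyl ring carries a reaction energy for the 4-cyanophenyl member of -23.9 kcal/mol in electronic energy between the separate, relaxed molecules of the two sides at ωB97M-V/def2-TZVP//B3LYP-D3(BJ)/ma-def2-SVP (with p functions on hydrogen) in a conductor-like polarizable continuum model of acetonitrile. The saturated ring has a reaction energy for the cyclopentyl member of -21.3 kcal/mol in electronic energy between the separate, relaxed molecules of the two sides at ωB97M-V/def2-TZVP//B3LYP-D3(BJ)/ma-def2-SVP (with p functions on hydrogen) in a conductor-like polarizable continuum model of acetonitrile. Moving the trifluoromethyl group to the meta position of the phenyl ring, the calculation has a reaction energy for the 3-(trifluoromethyl)phenyl member of -23.3 kcal/mol in electronic energy between the separate, relaxed molecules of the two sides at ωB97M-V/def2-TZVP//B3LYP-D3(BJ)/ma-def2-SVP (with p functions on hydrogen) in a conductor-like polarizable continuum model of acetonitrile. The carbonyl link stands with a reaction energy for the trifluoroacetyl member of -30.1 kcal/mol in electronic energy between the separate, relaxed molecules of the two sides at ωB97M-V/def2-TZVP//B3LYP-D3(BJ)/ma-def2-SVP (with p functions on hydrogen) in a conductor-like polarizable continuum model of acetonitrile.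

With these nine values in place, the barrier can be set against them. Across the series the barrier in electronic energy above the reactant at its lowest located minimum at ωB97M-V/def2-TZVP//B3LYP-D3(BJ)/ma-def2-SVP (with p functions on hydrogen) in a conductor-like polarizable continuum model of acetonitrile goes up as the reaction energy in electronic energy between the separate, relaxed molecules of the two sides at ωB97M-V/def2-TZVP//B3LYP-D3(BJ)/ma-def2-SVP (with p functions on hydrogen) in a conductor-like polarizable continuum model of acetonitrile goes up. A line through the 9 members gives the barrier in electronic energy above the reactant at its lowest located minimum at ωB97M-V/def2-TZVP//B3LYP-D3(BJ)/ma-def2-SVP (with p functions on hydrogen) in a conductor-like polarizable continuum model of acetonitrile a slope of 0.6 kcal/mol per kcal/mol against the reaction energy in electronic energy between the separate, relaxed molecules of the two sides at ωB97M-V/def2-TZVP//B3LYP-D3(BJ)/ma-def2-SVP (with p functions on hydrogen) in a conductor-like polarizable continuum model of acetonitrile, with r squared 1.00 and a scatter of 0.1 kcal/mol. A test of the line takes one member out: draw it through the other eight, then ask where it places the trifluoroacetyl member. A line against the reaction energy in electronic energy between the separate, relaxed molecules of the two sides at ωB97M-V/def2-TZVP//B3LYP-D3(BJ)/ma-def2-SVP (with p functions on hydrogen) in a conductor-like polarizable continuum model of acetonitrile that was fitted without the trifluoroacetyl member puts the barrier in electronic energy above the reactant at its lowest located minimum at ωB97M-V/def2-TZVP//B3LYP-D3(BJ)/ma-def2-SVP (with p functions on hydrogen) in a conductor-like polarizable continuum model of acetonitrile of that member at 23.8 kcal/mol, which came out 0.5 kcal/mol too low.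

Now the barriers themselves, a pair at a time. Start with the drawn reaction and the two fluorines, where the barrier in electronic energy above the reactant at its lowest located minimum at ωB97M-V/def2-TZVP//B3LYP-D3(BJ)/ma-def2-SVP (with p functions on hydrogen) in a conductor-like polarizable continuum model of acetonitrile for the 4-methoxyphenyl member, 28.5 kcal/mol, and that for the 3,5-difluorophenyl member, 27.8 kcal/mol, are about the same. Two para groups on the phenyl ring make the next pair, and the barrier in electronic energy above the reactant at its lowest located minimum at ωB97M-V/def2-TZVP//B3LYP-D3(BJ)/ma-def2-SVP (with p functions on hydrogen) in a conductor-like polarizable continuum model of acetonitrile for the 4-(trifluoromethyl)phenyl member, 27.8 kcal/mol, and that for the 4-cyanophenyl member, 27.7 kcal/mol, are about the same. The ortho chlorine goes beside the oxygen link, and the barrier in electronic energy above the reactant at its lowest located minimum at ωB97M-V/def2-TZVP//B3LYP-D3(BJ)/ma-def2-SVP (with p functions on hydrogen) in a conductor-like polarizable continuum model of acetonitrile for the 2-chlorophenyl member, 28.2 kcal/mol, and that for the phenoxy member, 28.9 kcal/mol, are about the same. The meta trifluoromethyl group goes beside the saturated ring, and the barrier in electronic energy above the reactant at its lowest located minimum at ωB97M-V/def2-TZVP//B3LYP-D3(BJ)/ma-def2-SVP (with p functions on hydrogen) in a conductor-like polarizable continuum model of acetonitrile for the 3-(trifluoromethyl)phenyl member, 28.0 kcal/mol, is lower than that for the cyclopentyl member, 29.2 kcal/mol. That leaves the carbonyl link, and the lowest barrier in electronic energy above the reactant at its lowest located minimum at ωB97M-V/def2-TZVP//B3LYP-D3(BJ)/ma-def2-SVP (with p functions on hydrogen) in a conductor-like polarizable continuum model of acetonitrile in the series is 24.3 kcal/mol, for the trifluoroacetyl member. The spread across the nine comes out as a range of 4.9 kcal/mol between the lowest and the highest value of the barrier in electronic energy above the reactant at its lowest located minimum at ωB97M-V/def2-TZVP//B3LYP-D3(BJ)/ma-def2-SVP (with p functions on hydrogen) in a conductor-like polarizable continuum model of acetonitrile in the series.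

Does the reaction energy go along with the barrier, pair by pair?

Among the nine members, in every pair that differs in both, the lower barrier in electronic energy above the reactant at its lowest located minimum at ωB97M-V/def2-TZVP//B3LYP-D3(BJ)/ma-def2-SVP (with p functions on hydrogen) in a conductor-like polarizable continuum model of acetonitrile goes with the lower reaction energy between the separate, relaxed molecules of the two sides.

Next, the atoms at the transition state. For this part, by bond order is meant the Wiberg bond order in the IAO basis, by charge the IAO charge, at B3LYP-D3(BJ)/ma-def2-SVP (with p functions on hydrogen).

Which of the two breaking bonds has come further, N7-O4 or C1-C3? N7-O4 is further along than C1-C3 at the transition state of the 4-methoxyphenyl member. For the carbonyl link, at the transition state of the trifluoroacetyl member, C1-C3 is less advanced than N7-O4. How far along are the two of them as a pair? On average the two breaking bonds stand at 56% of their change in bond order at the transition state of the 4-methoxyphenyl member, and on average the two breaking bonds stand at 51% of their change in bond order at the transition state of the trifluoroacetyl member. The transition state is central in all nine members. And how evenly do the two bonds change? The drawn reaction has a synchronicity of 0.80 at the transition state of the 4-methoxyphenyl member, and the carbonyl link has a synchronicity of 0.77 at the transition state of the trifluoroacetyl member.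

Charge comes next, atom by atom. For N7 the calculation runs in rising order of the charge on N7 at the transition state: the 4-methoxyphenyl member, -0.22 e, and the cyclopentyl member, -0.22 e, and the 2-chlorophenyl member, -0.21 e, and the 3,5-difluorophenyl member, -0.21 e, and the 3-(trifluoromethyl)phenyl member, -0.21 e, and the 4-(trifluoromethyl)phenyl member, -0.21 e, and the 4-cyanophenyl member, -0.21 e, and the phenoxy member, -0.21 e, about the same; the trifluoroacetyl member, -0.18 e.

O4 carries the formal negative charge in the drawn product. The next atom to read, member by member, is O4. The calculation places -0.52 e on O4 at the transition state of the 4-methoxyphenyl member, -0.51 e on O4 at the transition state of the 3,5-difluorophenyl member and -0.51 e on O4 at the transition state of the 2-chlorophenyl member. Next stand -0.52 e on O4 at the transition state of the phenoxy member, -0.51 e on O4 at the transition state of the 4-(trifluoromethyl)phenyl member and -0.50 e on O4 at the transition state of the 4-cyanophenyl member. The remaining three have -0.53 e on O4 at the transition state of the cyclopentyl member, -0.51 e on O4 at the transition state of the 3-(trifluoromethyl)phenyl member and -0.45 e on O4 at the transition state of the trifluoroacetyl member.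

Does the charge on O4 go along with the barrier?

Among the nine members, in every pair that differs in both, the lower barrier in electronic energy above the reactant at its lowest located minimum at ωB97M-V/def2-TZVP//B3LYP-D3(BJ)/ma-def2-SVP (with p functions on hydrogen) in a conductor-like polarizable continuum model of acetonitrile goes with the less negative charge on O4 at the transition state; in six further pairs the barrier differs though that charge does not.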